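Take the step as drawn: `CC[C:5]#[N+:2][O-:3].C/[CH:4]=[CH:7]/Br>>CC[C:5]1=[N:2][O:3][C@H:7](Br)[C@H:4]1C`. Before any energy, what do the structures themselves say? C5 carries an ethyl group and is drawn with a triple bond to N2. N2 bears the formal positive charge, and O3, attached to N2, bears the formal negative one. In the other molecule, C4 carries a methyl group, C7 carries the bromine, and a double bond joins the two. The step drawn here, read from left to right, is a 1,3-dipolar cycloaddition of a nitrile oxide to an alkene. Two bonds form, C5-C4 and O3-C7. C4-C7 drops to a single bond. C5-N2 is drawn triple on the left and double on the right. The product `CCC1=NO[C@H](Br)[C@H]1C` is a ring of five atoms, with the bromine and the methyl group on neighbouring ring carbons.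

A sceptic stops here and asks what the phrase "the barrier of this step" actually means. How high is the saddle point, and above what? Does the number stay put if the starting point moves? Does it stay put if the method moves? Each question needs a stated convention before it gets a number.

The convention comes first: unless the sentence names something else, read every energy as electronic energy at ωB97M-V/def2-TZVP on geometries from B3LYP-D3(BJ)/def2-SVP in the gas phase and every barrier as measured from the separated molecules. Counted that way, the climb to the saddle point comes out as a barrier of 15.8 kcal/mol at ωB97M-V/def2-TZVP//B3LYP-D3(BJ)/def2-SVP in the gas phase, in electronic energy, above the separated molecules.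

The two molecules also form a complex at the reactant end of the path, a minimum of its own, so a second starting point exists. The same saddle point then carries a barrier of 21.3 kcal/mol at ωB97M-V/def2-TZVP//B3LYP-D3(BJ)/def2-SVP in the gas phase, in electronic energy, above the complex of the two partners. How far apart do the two starting points lie at the level that supplied the geometries? Counted from the complex of the two partners the barrier in electronic energy at B3LYP-D3(BJ)/def2-SVP in the gas phase is 7.7 kcal/mol higher than counted from the separated molecules. The depth of the complex is no sharp number here: in a double-zeta basis close partners borrow each other's basis functions, and that lowers both the complex and the transition state by a few kcal/mol against the separated molecules.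

Next comes the method. What happens to the barrier if the structures stay fixed and only the evaluation of the energy changes? With the saddle point and the minima on both sides kept as optimised at B3LYP-D3(BJ)/def2-SVP, the barrier in electronic energy above the separated molecules in the gas phase comes to 11.3 kcal/mol at B3LYP-D3(BJ)/def2-SVP, 17.3 kcal/mol at B3LYP/6-31G(d), 11.4 kcal/mol at PBE0-D3(BJ)/def2-SVP and 15.8 kcal/mol at ωB97M-V/def2-TZVP. By how much does each value differ from the reference? With B3LYP-D3(BJ)/def2-SVP as the reference, B3LYP/6-31G(d)//B3LYP-D3(BJ)/def2-SVP gives a barrier, counted from the separated molecules, that is 6.0 kcal/mol higher, in electronic energy in the gas phase. The other comparison runs the same way: with B3LYP-D3(BJ)/def2-SVP as the reference, PBE0-D3(BJ)/def2-SVP//B3LYP-D3(BJ)/def2-SVP moves the barrier, counted from the separated molecules, by no more than 0.1 kcal/mol, in electronic energy in the gas phase: the two values count as about the same.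

One setting remains to be checked, the medium around the molecules. Going from the gas phase to a conductor-like polarizable continuum model of acetonitrile at B3LYP-D3(BJ)/def2-SVP, in electronic energy, raises the barrier, counted from the separated molecules, by 1.3 kcal/mol; going from the gas phase to the SMD (solvation model based on density) continuum model of acetonitrile at B3LYP-D3(BJ)/def2-SVP, in electronic energy, raises the barrier, counted from the separated molecules, by 1.3 kcal/mol. And with a second medium, under the same two kinds of model? Going from the gas phase to a conductor-like polarizable continuum model of toluene at B3LYP-D3(BJ)/def2-SVP, in electronic energy, moves the barrier, counted from the separated molecules, by 0.7 kcal/mol: the two values count as about the same; going from the gas phase to the SMD (solvation model based on density) continuum model of toluene at B3LYP-D3(BJ)/def2-SVP, in electronic energy, raises the barrier, counted from the separated molecules, by 1.5 kcal/mol.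

Where does the step lead once the ring has closed? The step delivers a -37.6 kcal/mol reaction energy at B3LYP-D3(BJ)/def2-SVP in the gas phase, in electronic energy, between the minima at the two ends of the path. The path closes with a -46.1 kcal/mol reaction energy at ωB97M-V/def2-TZVP//B3LYP-D3(BJ)/def2-SVP in the gas phase, in electronic energy, between the minima at the two ends of the path.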